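A: In `CCC(=O)[C:4]1=[CH:1][CH2:7][C:5](=[O:8])[C@H:9]1C>>CCC(=O)/[C:4]([CH:1]=[CH2:7])=[CH:9]/C.[C-:5]#[O+:8]`, the two bonds that have to break are C7-C5 and C9-C5. Nothing is joined that was apart: every other change is a change of order between atoms already bonded.

B: What does that do to the ring?

A: The ring of `CCC(=O)[C:4]1=[CH:1][CH2:7][C:5](=[O:8])[C@H:9]1C` has five atoms: C4, C1, C7, C5 and C9. C5 carries O8 as its carbonyl oxygen and has C7 and C9 as its ring neighbours. Both breaking bonds end at C5, so C5 departs with O8 as carbon monoxide, `[C-]#[O+]`.

B: Then C7 and C9 each have a free valence. Where do those go?

A: C7 is a methylene carbon joined to C1, so C7-C1 rises to a double bond. C9 bears a methyl group and is joined to C4, so C4-C9 rises to a double bond.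

B: And the ring double bond between C1 and C4?

A: C1-C4 drops to a single bond. The diene `[CH2:7]=[CH:1]/[C:4](=[CH:9]\C)C(=O)CC` has the open chain C7, C1, C4, C9, with a double bond at each end of it.

B: Does anything happen at the propanoyl group?

A: C4 carries it on both sides of the arrow, and none of its bonds changes. C5-O8 is drawn double on the left of the arrow and triple on the right. That makes six bonds in the step: two that break and four that change order.

B: How high is the price of all that?

A: No structure was relaxed in a solvent: each number there rests on single points at the gas-phase geometries and is set against the gas phase; energies are electronic, at B3LYP-D3(BJ)/def2-SVP, the barrier counted from the minimum at the reactant end of the path; 0.5 kcal/mol or less counts as about the same.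

B: For the departure of C5 with O8 from the ring, the calculation finds a barrier of 54.4 kcal/mol in the gas phase.

A: C5 is the one atom shared by both breaking bonds.

B: For acetonitrile, the conductor-like model raises the barrier by 2.2 kcal/mol; SMD raises it by 3.3 kcal/mol.

A: For toluene, the conductor-like model raises the barrier by 1.2 kcal/mol; SMD raises it by 2.3 kcal/mol.

B: Acetonitrile leaves the barrier 1.0 kcal/mol above where toluene leaves it, both in the conductor-like model.

A: Charges are IAO charges.

B: The labelled atoms are C1, C4, C5, C7 and C9, the five ring carbons of `CCC(=O)[C:4]1=[CH:1][CH2:7][C:5](=[O:8])[C@H:9]1C`, and O8, its carbonyl oxygen, and the bonds that change at them are C7-C5, C9-C5, C7-C1, C4-C9, C5-O8 and C1-C4.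

A: At the transition state the labelled atoms bear 0.39 e less charge, signs aside, than at the reactant end of the path.

B: Of every 100 steps computed alike whose labelled atoms bear over 0.10 e less charge, signs aside, at the transition state, acetonitrile in the conductor-like model lowers the barrier in 31, leaves it about the same in 36 and raises it in 33: this step is one of the 33 with the higher barrier; in SMD acetonitrile raises this step's barrier.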